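How far does the barrier of this step move between two kinds of calculation, and what should I allow for on the next step of its class?

Start with the groups on the reacting atoms, which you can read straight off the reaction as drawn: `C/[N:2]=[N+:3](\C)[N-:4]C(=O)C(F)(F)F.CO[C:5](C)=[CH2:6]>>CO[C@@:5]1(C)[N:2](C)[N:3](C)[N:4](C(=O)C(F)(F)F)[CH2:6]1`. The step drawn here, read from left to right, is a 1,3-dipolar cycloaddition of an azimine to an alkene.

The azimine is `C/[N:2]=[N+:3](\C)[N-:4]C(=O)C(F)(F)F`, a chain of three nitrogens: N2, N3 and N4. N2 carries a methyl group and is joined to N3 by a double bond. N3, the middle atom, carries a second methyl group and the formal positive charge. N4 is joined to N3 by a single bond, carries the formal negative charge and bears a trifluoroacetyl group, with the carbonyl carbon of that group standing directly on N4. So the two ends of the chain differ: a methyl group at N2, an acyl group at N4.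

The alkene is `[CH2:6]=[C:5](C)OC`. Its double bond runs between C5 and C6. C5 carries a methoxy group, attached through oxygen, and a methyl group, so it has no hydrogen. C6 is a methylene end with two hydrogens.

Now the bonds. Two bonds form: N2-C5 joins one end of the chain to the substituted alkene carbon, and N4-C6 joins the other end to the methylene carbon. N2-N3 drops to a single bond, and C5-C6 drops to a single bond. The product, `CO[C@:5]1(C)[CH2:6][N:4](C(=O)C(F)(F)F)[N:3](C)[N:2]1C`, is a neutral saturated five-membered ring of three nitrogens in a row and two carbons, and the formal charges are gone. C5 is now a ring carbon bearing the methoxy and methyl groups, drawn with one defined configuration, and C6 is a ring methylene between C5 and N4.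

The geometries come from B3LYP-D3(BJ)/def2-SVP; the barriers, electronic energies in the gas phase, count from the separated molecules. +10.0 kcal/mol: by so much this step's barrier moves from B3LYP-D3(BJ)/def2-SVP, 7.8 kcal/mol, to ωB97M-V/def2-TZVP, 17.8 kcal/mol. The class's own record, 154 steps computed alike: a median move of +7.6 kcal/mol, eight of ten from +5.4 kcal/mol to +9.5 kcal/mol: this step lies over the upper end of that span. A next step of this class computed alike: its barrier at B3LYP-D3(BJ)/def2-SVP plus the class's median, give or take 2.2 kcal/mol, is what to expect at ωB97M-V/def2-TZVP: it held in eight of ten or more of these steps. Held against this step: the sum, 15.4 kcal/mol, lies 2.4 kcal/mol from the barrier at ωB97M-V/def2-TZVP, 17.8 kcal/mol: outside the allowance.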